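Start with the reaction as drawn: `CO[c:7]1nc[cH:8][n:1][n:6]1.CC(=O)OCC[C:2]#[CH:9]>>CO[c:7]1nc[cH:8][c:2](CCOC(C)=O)[cH:9]1.[N:1]#[N:6]`. Now look at what sits on the reacting atoms. In `CO[c:7]1nc[cH:8][n:1][n:6]1`, C7 carries the methoxy group and is bonded to N6, while C8 carries a hydrogen and is bonded to N1. N1 and N6 are neighbours. What about the other partner, `[CH:9]#[C:2]CCOC(C)=O`? C9 is the end of the triple bond and carries a hydrogen. C2 carries a chain of two methylene groups that ends in the ester group.

Which bonds must change? Two bonds form, C7-C9 and C8-C2. Two bonds break, C7-N6 and N1-C8. N1 and N6 leave as `N#N`, and the ring that stays behind in `COc1cc(CCOC(C)=O)ccn1` has six atoms, one of them nitrogen. The step drawn here, read from left to right, is a Diels-Alder reaction of a triazine or pyridazine with an alkyne in which dinitrogen leaves in the same kinetic step. From the saddle point the path followed at this level leads down to the aromatic ring and dinitrogen and passes the bicyclic adduct's geometry without stopping at a minimum.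

Where do the structures come from? The saddle point and the minima on both sides were optimised at B3LYP-D3(BJ)/def2-SVP in the gas phase, and every other level here is a single point on those geometries. That leaves you two questions. How high is the barrier at each level? And how far does each number lie from the one at the geometry's own level?

The setting, unless another is named: electronic energy, B3LYP-D3(BJ)/def2-SVP, the gas phase, with a barrier measured from the separated molecules. The climb to the saddle point comes out as a 22.2 kcal/mol barrier in electronic energy above the separated molecules at B3LYP-D3(BJ)/def2-SVP in the gas phase. Now keep the structures and change the level. The first single point gives a 26.2 kcal/mol barrier in electronic energy above the separated molecules at B3LYP-D3(BJ)/def2-TZVP//B3LYP-D3(BJ)/def2-SVP in the gas phase. Next comes a 25.4 kcal/mol barrier in electronic energy above the separated molecules at ωB97X-D/def2-SVP//B3LYP-D3(BJ)/def2-SVP in the gas phase. The same saddle point also carries a 26.0 kcal/mol barrier in electronic energy above the separated molecules at ωB97M-V/def2-TZVP//B3LYP-D3(BJ)/def2-SVP in the gas phase. The list closes with a 24.6 kcal/mol barrier in electronic energy above the separated molecules at M06-2X/6-311+G(d,p)//B3LYP-D3(BJ)/def2-SVP in the gas phase.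

What about the two ends of the step, the reactants on one side and the ring with dinitrogen on the other? The starting figure is a -98.8 kcal/mol reaction energy in electronic energy between the separate, relaxed molecules of the two sides at B3LYP-D3(BJ)/def2-SVP in the gas phase. In the same order of levels, you then have a -97.4 kcal/mol reaction energy in electronic energy between the separate, relaxed molecules of the two sides at B3LYP-D3(BJ)/def2-TZVP//B3LYP-D3(BJ)/def2-SVP in the gas phase. Next comes a -100.9 kcal/mol reaction energy in electronic energy between the separate, relaxed molecules of the two sides at ωB97X-D/def2-SVP//B3LYP-D3(BJ)/def2-SVP in the gas phase. Then you meet a -100.5 kcal/mol reaction energy in electronic energy between the separate, relaxed molecules of the two sides at ωB97M-V/def2-TZVP//B3LYP-D3(BJ)/def2-SVP in the gas phase. The list closes with a -100.0 kcal/mol reaction energy in electronic energy between the separate, relaxed molecules of the two sides at M06-2X/6-311+G(d,p)//B3LYP-D3(BJ)/def2-SVP in the gas phase.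

Now back to the barrier, and to your second question. Set each single point against the geometry's own level, in the same order as before. In electronic energy in the gas phase, the change from B3LYP-D3(BJ)/def2-SVP to B3LYP-D3(BJ)/def2-TZVP//B3LYP-D3(BJ)/def2-SVP raises the barrier, counted from the separated molecules, by 4.0 kcal/mol. Take the next one: in electronic energy in the gas phase, the change from B3LYP-D3(BJ)/def2-SVP to ωB97X-D/def2-SVP//B3LYP-D3(BJ)/def2-SVP raises the barrier, counted from the separated molecules, by 3.2 kcal/mol. On the same structures, in electronic energy in the gas phase, the change from B3LYP-D3(BJ)/def2-SVP to ωB97M-V/def2-TZVP//B3LYP-D3(BJ)/def2-SVP raises the barrier, counted from the separated molecules, by 3.8 kcal/mol. Finally, in electronic energy in the gas phase, the change from B3LYP-D3(BJ)/def2-SVP to M06-2X/6-311+G(d,p)//B3LYP-D3(BJ)/def2-SVP raises the barrier, counted from the separated molecules, by 2.4 kcal/mol.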